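`C=[CH:4][O:5][NH:6][CH2:8]O`

A: Start with the bonds. C4-H8 forms, while C4-O5 breaks and C8-H8 breaks. That is the whole list of bonds made and cut in `C=[CH:4][O:5][NH:6][CH2:8]O>>[H]/[O+]=[CH:8]\[NH:6][O-:5].C=[CH2:4]`.

B: Let me read the reactant, `C=[CH:4][O:5][NH:6][CH2:8]O`. C4 is the vinyl carbon bound to O5, O5 is bound to N6, and N6 to C8. C8 carries a hydroxyl group and H8.

A: Yes. H8 passes from C8 to C4, and the vinyl group departs from O5 with that hydrogen as ethene, `C=C`.

B: And the rest of the chain?

A: It stays in one fragment, `[H]/[O+]=[CH:8]\[NH:6][O-:5]`. As drawn, O5 bears a negative formal charge, and the positive formal charge stands on the oxygen attached to C8.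

B: One molecule turns into two, with charges drawn on one of them. Where was the saddle point located?

A: The saddle point and the minima on both sides were optimised at B3LYP-D3(BJ)/def2-SVP in the gas phase. The two other levels are single points on those same structures.

B: Then two questions are open. How much does the barrier differ when the energy is taken at another level? And how high is it at each of them?

A: A convention before any energy: what follows is electronic energy at B3LYP-D3(BJ)/def2-SVP in the gas phase wherever nothing else is named, with each barrier counted from the minimum at the reactant end of the path.

B: Fine. Begin with the shifts, one level after the other.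

A: For the first of the two single-point levels, in electronic energy in the gas phase, the change from B3LYP-D3(BJ)/def2-SVP to M06-2X/def2-TZVP//B3LYP-D3(BJ)/def2-SVP raises the barrier, counted from the minimum at the reactant end of the path, by 9.1 kcal/mol.

B: And the second?

A: There, in electronic energy in the gas phase, the change from B3LYP-D3(BJ)/def2-SVP to ωB97M-V/def2-TZVP//B3LYP-D3(BJ)/def2-SVP raises the barrier, counted from the minimum at the reactant end of the path, by 7.6 kcal/mol.

B: Now the barriers themselves, in the same order of levels.

A: For this hydrogen transfer with release of ethene, with the saddle point and the minima on both sides kept as optimised at B3LYP-D3(BJ)/def2-SVP, the barrier in electronic energy above the minimum at the reactant end of the path in the gas phase comes to 62.4 kcal/mol at B3LYP-D3(BJ)/def2-SVP, 71.5 kcal/mol at M06-2X/def2-TZVP and 70.0 kcal/mol at ωB97M-V/def2-TZVP.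

B: What about the two ends of the path? How do the fragments stand against the reactant in energy?

A: At the geometry's own level the calculation finds a reaction energy of 18.0 kcal/mol in electronic energy between the minima at the two ends of the path at B3LYP-D3(BJ)/def2-SVP in the gas phase.

B: And the single points?

A: The next level yields a reaction energy of 22.5 kcal/mol in electronic energy between the minima at the two ends of the path at M06-2X/def2-TZVP//B3LYP-D3(BJ)/def2-SVP in the gas phase.

B: The remaining one?

A: It comes out with a reaction energy of 21.0 kcal/mol in electronic energy between the minima at the two ends of the path at ωB97M-V/def2-TZVP//B3LYP-D3(BJ)/def2-SVP in the gas phase.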